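The first thing to catch the eye in `COC(=O)C[N+:4](=[CH2:5])[O-:1].C[C:3](C(F)(F)F)=[CH2:9]>>COC(=O)C[N:4]1[CH2:5][CH2:9][C@@:3](C)(C(F)(F)F)[O:1]1` is a pair of open ends: C5 and C9 are both methylene carbons with no substituent. The step drawn here, read from left to right, is a 1,3-dipolar cycloaddition of a nitrone to an alkene. Partner A is `[CH2:5]=[N+:4]([O-:1])CC(=O)OC`, which bears O1, N4 and C5, and partner B is `[CH2:9]=[C:3](C)C(F)(F)F`, which bears C3 and C9. Partner A carries an ester group, held on N4 through one methylene carbon, and O1 is the formally negative oxygen on the formally positive N4. Partner B has a methyl group and a trifluoromethyl group on C3. Two bonds form, C5-C9 and O1-C3, and they close a five-membered ring that holds O1, N4, C5, C9 and C3. C5-N4 drops to a single bond, and C9-C3 drops to a single bond. The drawn product keeps the ester chain on N4 and has both groups on C3.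

The forecaster reasoned that C5-C9 would be comparatively short because neither carbon would meet resistance from substituents. It reasoned that this pairing would also join the most polarizable atoms of each partner. O1-C3 was expected to be long and only beginning to form. The forecaster thought that C3 would resist because it would become a fully substituted carbon. The forecaster argued that the trifluoromethyl group would withdraw electron density from the alkene and that this would weaken its ability to donate into the nitrone. It assumed that the ester group would leave the nitrone modestly electron-poor. The forecaster concluded that such a pairing would keep the barrier from being very low. The forecaster judged that the transition state would be early because the new bonds would still be long and both partners only partly pyramidalized.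

In the calculation, the path runs in one stage. Bond lengths at the saddle point are the plainest thing to set beside the drawn structures. The ring closure depends on two separations, and the carbon end comes up for inspection here. The optimised structure has C5-C9 measuring 2.13 Å at the transition state. The forecast of 2.18 Å for C5-C9 turned out 0.05 Å too long, which counts as a hit. At the oxygen end the same structure has O1-C3 measuring 2.18 Å. The forecast of 2.40 Å for O1-C3 turned out 0.22 Å too long. The finished ring has C5-C9 measuring 1.53 Å at the product end of the path and O1-C3 measuring 1.42 Å.

Bond orders give a second view of the same geometry, one that also covers the bonds inside each partner. For these numbers, charges are IAO charges and bond orders are Wiberg bond orders in the IAO basis, at B3LYP-D3(BJ)/def2-SVP. The two forming bonds appear as C5-C9 with a bond order of 0.42 at the transition state and O1-C3 with a bond order of 0.30. Inside the partners the same point has C5-N4 with a bond order of 1.35, C9-C3 with a bond order of 1.49 and N4-O1 with a bond order of 1.22. How far the ring closure has come can then be stated bond by bond. C5-C9 has covered 41% of the way to its product bond order. O1-C3 has covered 31% of the way to its product bond order. On average the two forming bonds stand at 36% of their change in bond order. The calculation assigns a synchronicity of 0.85 at the transition state. The blind forecast that the transition state would be early holds: the transition state is early.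

What remains is energy: the orbitals of the two molecules, the cost of reshaping them, the step as a whole and the barrier. For all of these, unless the sentence names something else, read every energy as electronic energy at ωB97M-V/def2-TZVP on geometries from B3LYP-D3(BJ)/def2-SVP in the gas phase and every barrier as measured from the complex of the two partners. This step's numbers are for its endo transition state, which lies above the exo one. Endo and exo go by the alkene's methyl group here, and not by its trifluoromethyl group. The frontier orbitals of the nitrone are the HOMO of partner A at -6.3 eV at B3LYP-D3(BJ)/def2-SVP and the LUMO of partner A at -0.9 eV at B3LYP-D3(BJ)/def2-SVP. The alkene has the HOMO of partner B at -7.8 eV at B3LYP-D3(BJ)/def2-SVP and the LUMO of partner B at -0.6 eV at B3LYP-D3(BJ)/def2-SVP. Pairing these levels across the two molecules gives two gaps. The gap from the HOMO of partner B to the LUMO of partner A at B3LYP-D3(BJ)/def2-SVP, 6.9 eV, is larger than the gap from the HOMO of partner A to the LUMO of partner B at B3LYP-D3(BJ)/def2-SVP, 5.7 eV. Reshaping the two molecules for the saddle point comes at a price. The electronic distortion energy of partner B at B3LYP-D3(BJ)/def2-SVP in the gas phase, 10.2 kcal/mol, is smaller than that of partner A, 13.3 kcal/mol. Once reshaped, the two partners meet with an electronic interaction energy of -20.3 kcal/mol between the two distorted partners at the transition state at B3LYP-D3(BJ)/def2-SVP in the gas phase. Across the whole step the calculation gives a -34.3 kcal/mol reaction energy in electronic energy between the minima at the two ends of the path at ωB97M-V/def2-TZVP//B3LYP-D3(BJ)/def2-SVP in the gas phase. The remaining question is the height of the climb itself. The barrier in electronic energy above the complex of the two partners in the gas phase, always with the saddle point and the minima on both sides as optimised at B3LYP-D3(BJ)/def2-SVP, comes to 11.9 kcal/mol at B3LYP-D3(BJ)/def2-SVP, 14.1 kcal/mol at B3LYP/6-31G(d), 14.6 kcal/mol at M06-2X/6-311+G(d,p), 12.3 kcal/mol at PBE0-D3(BJ)/def2-TZVP and 15.6 kcal/mol at ωB97M-V/def2-TZVP. The blind forecast of 14.0 kcal/mol for the barrier in electronic energy above the complex of the two partners at ωB97M-V/def2-TZVP//B3LYP-D3(BJ)/def2-SVP in the gas phase turned out 1.6 kcal/mol too low, which counts as a hit.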